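Bonds to make and break in `CC(C)[C:4](C)=[C:3]=O.FC[CH:2]=[O:1]>>CC(C)[C@@:4]1(C)[C:3](=O)[O:1][C@H:2]1CF`: C4-C2 forms and C3-O1 forms, while C4-C3 drops to a single bond and C2-O1 drops to a single bond. Both of those atom pairs stay bonded, so nothing comes apart outright. Note to self on who is who. The first molecule is a ketene: C3 is its central carbon, with a terminal oxygen on one side and C4 on the other, and C4 carries a methyl group and an isopropyl group and has no hydrogen. The second molecule is fluoroacetaldehyde: C2 is the aldehyde carbon, carrying one hydrogen and a fluoromethyl group, and O1 is its carbonyl oxygen. The fluorine stands on the methylene carbon next to C2. Each molecule brings two neighbouring atoms to the reaction: C4 and C3 from the ketene, C2 and O1 from the aldehyde. The product holds a new four-membered ring with one oxygen in it. C3 is now an ester carbonyl carbon, C4 a quaternary carbon, and C2 a saturated carbon with the ring oxygen on it.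

As drawn, this reaction is a [2+2] cycloaddition of a ketene with a carbonyl compound to a beta-lactone; a card (the numbers of one class's reactions, counted together) of that class is counted over 43 such reactions that we have computed ourselves; without exception they pair dichloroketene, or a ketene with a methyl group and a further group on its end carbon, with an aliphatic aldehyde. The level is ωB97M-V/def2-TZVP//B3LYP-D3(BJ)/def2-SVP in the gas phase, the energies are electronic, and a barrier counts from the separated molecules. On the card the middle eight tenths of the barriers run from 14.8 kcal/mol to 26.1 kcal/mol, around a median of 20.5 kcal/mol. As an estimate for a member left out, the median of the others has a mean absolute error of 3.4 kcal/mol; for 37% of the members it lies within two kcal/mol. Estimated from the other members alone, this reaction's barrier is 20.3 kcal/mol. Calculated, this reaction's barrier is 24.7 kcal/mol. This reaction's barrier falls inside the span of eight of ten of the card's barriers. 4.4 kcal/mol too low: so the estimate came out, a miss larger than the card's mean error of 3.4 kcal/mol. At the saddle point, for C4-C2 the card's middle eight tenths run from 2.11 Å to 2.60 Å, the card's estimate is 2.39 Å, the calculated length 2.16 Å; for C3-O1 the card's middle eight tenths run from 1.58 Å to 2.08 Å, the card's estimate is 1.86 Å, the calculated length 2.00 Å.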